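A four-membered array with no hydrogen in it: that is what the forecaster pictured on seeing the structures. I keep that in mind and read the drawing myself.

The reactant is `[H]/N=[C:4](\[CH:9]=C)[CH2:5][CH:3]=O`. C4 is the imine carbon. It carries the vinyl carbon C9 and the methylene carbon C5. C5 carries the aldehyde carbon C3. The products are `N=[C:4]=[CH2:5]` and `C=[CH:9][CH:3]=O`. I compare the two sides. C3-C9 forms. C5-C3 breaks. C4-C9 breaks. C5-C4 rises to a double bond. The four reacting atoms C4, C9, C3 and C5 make a ring of four at the saddle point. One molecule gives two.

Now the forecaster's reasoning. The forecaster reasoned that a carbon-carbon single bond would have to slide over another one. It reasoned that such an arrangement should be orbitally disfavoured and costly. The forecaster mistakenly thought the vinyl group would spread the character developing at C9, though C9 is itself vinylic and its σ bond to C4 is orthogonal to the vinyl π bond. It thought the formyl group would do the same for C3, and that the imine nitrogen would help C4 take up its new double bond. These helpers were expected to trim the barrier somewhat. The forecaster judged the two products to be poorer in energy terms than the conjugated reactant, so it expected a transition state of product-like look. Both breaking bonds should then be long. From the same mistaken premise about C9, which is vinylic and not allylic, the forecaster argued that C4-C9 would profit from allyl-like spreading and would be stretched by a smaller amount than C5-C3.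

I turn to the calculated saddle point, geometry first. I find C3-C9 at 1.71 Å and C5-C3 at 1.61 Å and C4-C9 at 2.06 Å at the transition state. On the two breaking bonds: C4-C9 at the transition state, 2.06 Å, is longer than C5-C3, 1.61 Å. The forecaster's guess that C4-C9 would be stretched less than C5-C3 does not hold.

Next I want to know how much bonding is there. A word on terms: bond orders are Wiberg bond orders in the IAO basis and charges are IAO charges, at B3LYP-D3(BJ)/def2-SVP on the data set's geometries. The ring shows C3-C9 with a bond order of 0.70 at the transition state, C5-C3 with a bond order of 0.82 and C4-C9 with a bond order of 0.34. The fourth side of the ring appears as C5-C4 with a bond order of 1.10. On the share of change in each: C3-C9 has made 66% of its change in bond order, and C5-C3 has made 17% of its change in bond order. Then the other breaking bond: C4-C9 has made 67% of its change in bond order. I note that at the transition state, C5-C3 is less advanced than C4-C9. Over the set, on average the three forming and breaking bonds stand at 50% of their change in bond order at the transition state. The calculation also gives a synchronicity of 0.67 at the transition state.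

Now the energies. The convention: barriers are counted from the reactant as the data set optimised it on its own; unless something else is named they are given in electronic energy, in the gas phase, at B3LYP-D3/TZVP. The saddle point and the energies, at B3LYP-D3/TZVP, come from the RGD1 data set, which assigned the saddle point to this reaction with a trained classifier and reports no path followed from it at a DFT level; ours, on the data set's geometries, are the bond orders and charges, at B3LYP-D3(BJ)/def2-SVP. The calculation gives a 78.7 kcal/mol barrier in electronic energy at B3LYP-D3/TZVP in the gas phase (above the reactant as the data set optimised it on its own). For the two sides it gives a 24.1 kcal/mol reaction energy in electronic energy at B3LYP-D3/TZVP in the gas phase (between the molecules of the two sides, each as the data set optimised it on its own). For the way back it gives a reverse barrier of 54.6 kcal/mol in electronic energy at B3LYP-D3/TZVP in the gas phase (above the separate products, each as the data set optimised it on its own).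

I go through the items one by one. On the barrier: the blind forecast of 58.0 kcal/mol for the barrier in electronic energy at B3LYP-D3/TZVP in the gas phase (above the reactant as the data set optimised it on its own) lies 20.7 kcal/mol under the calculated value. On the look of the saddle point: the blind forecast that the transition state would be late does not hold: this is a central transition state. On the bond to the aldehyde carbon: the blind forecast of 2.25 Å for C5-C3 at the transition state is 0.64 Å longer than the calculated value. On the bond to the vinyl carbon: the forecast of 2.10 Å for C4-C9 is 0.04 Å longer than the calculated value and counts as a hit.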